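A: Start with what the forecaster could see: the two structures, `[H]/N=C/[CH:9]1[O:6][C:5](C)=[CH:1]1` and `[H]/N=C/[CH:9]=[CH:1]/[C:5](C)=[O:6]`, the list of bonds that change, and the method. It saw no energy, no length and no bond order.

B: And what do the drawings alone say?

A: The reactant is a four-membered ring of C9, O6, C5 and C1. C9 bears the imine group and C5 bears the methyl group. C9-O6 breaks. C1-C9 rises to a double bond, C5-C1 drops to a single bond, and C5-O6 rises to a double bond. The product is an open chain.

B: How did the forecaster get from there to a barrier?

A: The forecaster reasoned that opening the small ring and trading a single carbon-oxygen bond for a carbonyl group should release a good deal of energy. It reasoned that this release should pull the barrier down. The forecaster argued that the imine group would spread out whatever character develops on C9 as the bond stretches. The forecaster thought the methyl group would matter less.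

B: And the look of the transition state?

A: The forecaster expected the breaking bond to be stretched only in part, with the pi system only partly reorganised. The forecaster concluded that the transition state should lie early on the path.

B: Then the geometry. Where does the breaking bond stand?

A: The optimised structures have C9-O6 measuring 1.48 Å at the reactant end of the path and C9-O6 measuring 1.96 Å at the transition state. On that distance, the forecast of 2.00 Å for C9-O6 was 0.04 Å too long, which counts as a hit.

B: What about the ring of reacting atoms as a whole?

A: A convention is needed: bond orders are Wiberg bond orders in the IAO basis and charges are IAO charges, at B3LYP-D3(BJ)/def2-SVP. The saddle point, where the reacting atoms form a ring of four, shows C9-O6 with a bond order of 0.53 at the transition state and C1-C9 with a bond order of 1.24. Beside them stand C5-C1 with a bond order of 1.49 and C5-O6 with a bond order of 1.33. Along the path the bonds change in one stage.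

B: Do the charges at the two ends of the breaking bond move?

A: For the carbon, the calculation finds C9 with a charge of 0.10 e at the reactant end of the path and C9 with a charge of 0.06 e at the transition state. The oxygen appears as O6 with a charge of -0.39 e at the reactant end of the path and O6 with a charge of -0.43 e at the transition state.

B: How far along is the breaking bond?

A: C9-O6 has covered 44% of the way to its product bond order. The blind forecast that the transition state would be early does not hold: the transition state is central.

B: Now the energies. By which convention?

A: For these, what follows is electronic energy at ωB97M-V/def2-TZVP on geometries from B3LYP-D3(BJ)/def2-SVP in the gas phase wherever nothing else is named, with each barrier counted from the minimum at the reactant end of the path. Ring to open chain comes out as a -26.2 kcal/mol reaction energy in electronic energy between the minima at the two ends of the path at ωB97M-V/def2-TZVP//B3LYP-D3(BJ)/def2-SVP in the gas phase.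

B: How high is the climb?

A: The opening has a 27.3 kcal/mol barrier in electronic energy above the minimum at the reactant end of the path at ωB97M-V/def2-TZVP//B3LYP-D3(BJ)/def2-SVP in the gas phase. Regarding this height, the blind forecast of 23.0 kcal/mol for the barrier in electronic energy above the minimum at the reactant end of the path at ωB97M-V/def2-TZVP//B3LYP-D3(BJ)/def2-SVP in the gas phase was 4.3 kcal/mol too low.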